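Exam question: in the step `C/[CH:6]=[CH:8]/[N-:2][N+:3]#[C:5]c1ccccc1Cl>>C[C@H:6]1[CH:8]=[N:2][N:3]=[C:5]1c1ccccc1Cl`, which bonds change, what does the transition state look like, and what does the step cost in energy?

C5 carries an ortho-chlorophenyl ring and is triply bonded to N3 as drawn. N3 bears the formal positive charge and its neighbour N2 bears the formal negative charge. N2 is joined to C8, C8 is double-bonded to C6, and C6 carries a methyl group. The product `C[C@H:6]1[CH:8]=[N:2][N:3]=[C:5]1c1ccccc1Cl` contains a five-membered ring. One new bond closes it: C5-C6. In the drawing, C8-C6 drops to a single bond, N2-C8 rises to a double bond, and C5-N3 goes from triple to double. The step drawn here, read from left to right, is a 1,5-electrocyclisation of an N-vinyl nitrile imine.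

Three questions are open. How far apart are C5 and C6 at the saddle point? How far has the new bond come, and how do the other bonds of the chain stand at that moment? Does charge build up on the two carbons that join?

Bond orders are Wiberg bond orders in the IAO basis and charges are IAO charges, at B3LYP-D3(BJ)/def2-SVP. The optimised transition state has C5-C6 at 2.41 Å at the transition state. The closed ring has C5-C6 at 1.51 Å at the product end of the path. In bond order, the structure shows C5-C6 with a bond order of 0.31 at the transition state, and C5-C6 stands at 27% of its change in bond order. This is an early transition state. The path has a single stage. The other bonds of the chain show N2-C8 with a bond order of 1.34 at the transition state, C8-C6 with a bond order of 1.54 and N2-N3 with a bond order of 1.37. At the aryl end, the carbon-nitrogen link shows C5-N3 with a bond order of 1.93. The aryl-bearing carbon carries 0.04 e on C5 at the reactant end of the path and 0.02 e on C5 at the transition state. The methyl-bearing carbon carries -0.19 e on C6 at the reactant end of the path and -0.17 e on C6 at the transition state.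

That leaves the energy. How high does the saddle point stand, and how much does the answer move from one method to another? The level is ωB97M-V/def2-TZVP//B3LYP-D3(BJ)/def2-SVP in the gas phase, the energies are given in electronic energy and a barrier is counted from the reactant at its lowest located minimum, unless something else is named. Level after level on the same structures (the saddle point and the minima on both sides, from B3LYP-D3(BJ)/def2-SVP), the barrier in electronic energy above the reactant at its lowest located minimum in the gas phase reads 18.2 kcal/mol at B3LYP-D3(BJ)/def2-SVP, 17.4 kcal/mol at M06-2X/6-311+G(d,p), 16.9 kcal/mol at PBE0-D3(BJ)/def2-TZVP, 17.7 kcal/mol at ωB97X-D/def2-SVP and 13.8 kcal/mol at ωB97M-V/def2-TZVP. And with a continuum around the molecule? At B3LYP-D3(BJ)/def2-SVP, in electronic energy, the SMD (solvation model based on density) continuum model of acetonitrile in place of the gas phase lowers the barrier, counted from the reactant at its lowest located minimum, by 1.3 kcal/mol. At B3LYP-D3(BJ)/def2-SVP, in electronic energy, the SMD (solvation model based on density) continuum model of toluene in place of the gas phase moves the barrier, counted from the reactant at its lowest located minimum, by 0.0 kcal/mol: the two values count as about the same. Where does the step end once the ring has closed? The ring closure has a reaction energy that comes to -47.7 kcal/mol between the reactant and the product, each at its lowest located minimum, in electronic energy at ωB97M-V/def2-TZVP//B3LYP-D3(BJ)/def2-SVP in the gas phase.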